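Question: by what path and over what barrier does the step `C[C:5]1=[C:3](c2ccc(C#N)cc2)[CH2:9]O[CH2:6]1>>C[c:5]1[c:3](-c2ccc(C#N)cc2)[cH:9]o[cH:6]1.[H][H]` run?

The reactant is a five-membered ring of one oxygen and four carbons. C6 and C9 are the two saturated ring carbons, and each is bonded to the ring oxygen. C6 carries H6 and C9 carries H9. C3 stands next to C9 and bears the cyanophenyl group. C5 stands next to C6 and bears the methyl group. C3 and C5 are joined by the double bond of the ring as drawn. On the other side stand a furan ring that keeps both groups and one molecule of dihydrogen. Two bonds break, H9-C9 and C6-H6, and one forms, H9-H6. In the drawn furan, C9-C3 rises to a double bond, C5-C6 rises to a double bond, and C3-C5 drops to a single bond.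

The step drawn here, read from left to right, is a loss of dihydrogen from a five-membered ring (a 1,4-elimination across the ring).

The forecaster reasoned that H6 and H9 should leave in one concerted stage with no intermediate. The forecaster reasoned that the barrier should be dominated by bond breaking because two carbon-hydrogen bonds would have to be largely broken before the new bond paid the cost back. The forecaster expected C6-H6 to change before H9-H6 because the hydrogens should be pulled off the ring before the new bond closed. The forecaster reasoned that the step should be roughly thermoneutral, so the transition state should be central.

Now the path. Unless something else is named, an energy here is an electronic energy at B3LYP-D3(BJ)/def2-SVP in the gas phase, and a barrier is counted from the minimum at the reactant end of the path. The bond orders are of Wiberg's kind, in the IAO basis and the charges are IAO charges.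

Take H9-H6, H9-C9 and C6-H6 along the path. 1% into the stretch of the path in which the bonds change, the electronic energy at B3LYP-D3(BJ)/def2-SVP in the gas phase stands at 21.8 kcal/mol above the minimum at the reactant end of the path; H9-H6 is 1.66 Å long (bond order 0.04), H9-C9 is 1.16 Å long (0.87), C6-H6 is 1.17 Å long (0.86).

Where does the transition state lie? The transition state lies at 37% of the stretch of the path in which the bonds change. For the same three bonds, H9-H6, H9-C9 and C6-H6, the picture is this: 37% into the stretch of the path in which the bonds change, the electronic energy at B3LYP-D3(BJ)/def2-SVP in the gas phase stands at 51.0 kcal/mol above the minimum at the reactant end of the path; H9-H6 is 1.05 Å long (bond order 0.43), H9-C9 is 1.50 Å long (0.46), C6-H6 is 1.52 Å long (0.45).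

Do the two breaking bonds change together or one after the other? Along the path C6-H6 and H9-C9 change together. Turning to the sequence, the blind forecast that C6-H6 would change before H9-H6 along the path has the numbers leaning its way: the bond orders at the transition state put C6-H6 slightly ahead, though not by enough on every measure for a firm call. As for the position of the transition state, the blind forecast that the transition state would be central holds: the three forming and breaking bonds have made 48% of their change in bond order at the transition state, on average: by that measure (under 40% early, over 60% late) it is central; where it lies on the way, in per cent of the stretch, is another measure. The blind forecast that the path would run in one stage holds: the path runs in one stage.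

How high is the barrier? The calculation gives a 54.0 kcal/mol barrier in electronic energy above the minimum at the reactant end of the path at ωB97M-V/def2-TZVP//B3LYP-D3(BJ)/def2-SVP in the gas phase. Beside it stands a 51.0 kcal/mol barrier in electronic energy above the minimum at the reactant end of the path at B3LYP-D3(BJ)/def2-SVP in the gas phase. The blind forecast of 50.0 kcal/mol for the barrier in electronic energy above the minimum at the reactant end of the path at B3LYP-D3(BJ)/def2-SVP in the gas phase came out 1.0 kcal/mol too low, which counts as a hit.

The point at 37% of the stretch of the path in which the bonds change is not the path's end: its energy stands 37.9 kcal/mol above the minimum at the product end of the path. The step has a reaction energy in electronic energy between the minima at the two ends of the path at B3LYP-D3(BJ)/def2-SVP in the gas phase that comes to 13.1 kcal/mol. In electronic energy at this level, the step is more uphill than the roughly thermoneutral one that the forecaster expected.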